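What sits on the atoms that are about to react? The step as drawn is `FC(F)(F)C(F)(F)[C:1](/[CH:6]=[CH:8]/CCC[CH:2]=[CH2:5])=[CH2:4]>>FC(F)(F)C(F)(F)[C:1]1=[CH:6][C@@H:8]2CCC[C@@H:2]2[CH2:5][CH2:4]1`. C1 carries the perfluoroethyl group and is double-bonded to the methylene end C4. C6 and C8 each carry one hydrogen. C8 also holds a three-carbon tether that reaches C2, and C2 is double-bonded to the methylene end C5.

The step drawn here, read from left to right, is an intramolecular Diels-Alder reaction.

Two bonds form, C8-C2 and C4-C5. C6-C1 rises to a double bond, while C8-C6 drops to a single bond. C1-C4 drops to a single bond, and C2-C5 drops to a single bond. The product holds a six-membered ring fused to a five-membered ring.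

How high is the climb, and how far down does the step lead? The forecaster reasoned that the fluorinated group would lower the diene in energy. It argued that a plain alkene would pair poorly with such a diene. The forecaster concluded that the reaction would rely mainly on the entropic advantage of the tether. For the energy of reaction, the forecaster expected a clearly downhill step, with two pi bonds traded for two sigma bonds. The forecaster thought that lost conjugation between the diene and the fluorinated group would offset this slightly, but that premise is mistaken, since the group is saturated and has no pi bond to conjugate with the diene.

What must be fixed before a number can mean anything? What follows is electronic energy at ωB97M-V/def2-TZVP on geometries from B3LYP-D3(BJ)/def2-SVP in the gas phase wherever nothing else is named, with each barrier counted from the reactant at its lowest located minimum.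

The calculation finds a 22.1 kcal/mol barrier in electronic energy above the reactant at its lowest located minimum at ωB97M-V/def2-TZVP//B3LYP-D3(BJ)/def2-SVP in the gas phase. The blind forecast of 28.0 kcal/mol for the barrier in electronic energy above the reactant at its lowest located minimum at ωB97M-V/def2-TZVP//B3LYP-D3(BJ)/def2-SVP in the gas phase came out 5.9 kcal/mol too high.

Is bare electronic energy the whole story? Zero-point energy is the vibrational energy that a molecule retains even in its lowest state. With it included, the saddle point stands at a 23.0 kcal/mol barrier in electronic energy with zero-point energy above the reactant at its lowest located minimum at ωB97M-V/def2-TZVP//B3LYP-D3(BJ)/def2-SVP in the gas phase. Enthalpy comes next, with a 21.6 kcal/mol barrier in enthalpy above the reactant at its lowest located minimum at ωB97M-V/def2-TZVP//B3LYP-D3(BJ)/def2-SVP in the gas phase. Free energy brings a 26.5 kcal/mol barrier in free energy (harmonic, 1 atm) above the reactant at its lowest located minimum at ωB97M-V/def2-TZVP//B3LYP-D3(BJ)/def2-SVP in the gas phase. The low modes deserve a check, and their treatment yields a 25.2 kcal/mol barrier in free energy (low modes after Grimme, 1 atm) above the reactant at its lowest located minimum at ωB97M-V/def2-TZVP//B3LYP-D3(BJ)/def2-SVP in the gas phase. What of the standard state? The other choice of state yields a 26.5 kcal/mol barrier in free energy (harmonic, 1 M) above the reactant at its lowest located minimum at ωB97M-V/def2-TZVP//B3LYP-D3(BJ)/def2-SVP in the gas phase. With the low modes treated as before, that state has a 25.2 kcal/mol barrier in free energy (low modes after Grimme, 1 M) above the reactant at its lowest located minimum at ωB97M-V/def2-TZVP//B3LYP-D3(BJ)/def2-SVP in the gas phase.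

From where is the climb counted? The minimum at the reactant end of the path is a starting point of its own, and from it the saddle point stands at a 21.6 kcal/mol barrier in electronic energy above the minimum at the reactant end of the path at ωB97M-V/def2-TZVP//B3LYP-D3(BJ)/def2-SVP in the gas phase.

Where does the step lead? The path shows a reaction energy of -43.0 kcal/mol in electronic energy between the minima at the two ends of the path at ωB97M-V/def2-TZVP//B3LYP-D3(BJ)/def2-SVP in the gas phase. The path also has a reaction energy of -39.7 kcal/mol in electronic energy between the minima at the two ends of the path at B3LYP-D3(BJ)/def2-SVP in the gas phase. The step has a reaction energy of -42.5 kcal/mol in electronic energy between the separate, relaxed molecules of the two sides at ωB97M-V/def2-TZVP//B3LYP-D3(BJ)/def2-SVP in the gas phase. The blind forecast of -36.0 kcal/mol for the reaction energy in electronic energy between the separate, relaxed molecules of the two sides at ωB97M-V/def2-TZVP//B3LYP-D3(BJ)/def2-SVP in the gas phase came out 6.5 kcal/mol too high.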